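We begin at the reactant end of the path, with the whole reaction on the board: `CC(C)[C:3]1([S@@:9](C)=[O:2])CC[CH2:8]1>>CC(C)[C:3]1=[CH:8]CC1.C[S:9][OH:2]`. Let us read the left side slowly. There is a four-membered carbon ring. One of its carbons, C3, carries an isopropyl group and a sulfur atom, S9. That sulfur bears a methyl group and the oxygen O2. Next to C3 in the ring stands C8, which holds two hydrogens, and we call one of them H8.

On the right side we find two molecules. The ring keeps its four atoms and now has a double bond between C3 and C8. The other molecule holds S9 between its methyl group and O2, and O2 carries the former H8.

The step drawn here, read from left to right, is a sulfoxide syn elimination.

Now we count what must change. H8-O2 forms. H8-C8 breaks, C3-S9 breaks, C8-C3 rises to a double bond, and S9-O2 drops to a single bond. In the drawing, H8 moves from C8 to O2, and S9 leaves C3 with O2 still attached. The drawing alone leaves open how high the climb stands and how the bonds share the work, and for those we turn to the calculation.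

For all that comes, the level is B3LYP-D3(BJ)/def2-SVP in the gas phase, the energies are given in electronic energy and a barrier is counted from the minimum at the reactant end of the path, unless something else is named. As for the bonds, the bond orders are of Wiberg's kind, in the IAO basis and the charges are IAO charges.

We keep our eyes on three bonds, the two at H8 and C3-S9. 3% of the way along the stretch of the path in which the bonds change, the electronic energy at B3LYP-D3(BJ)/def2-SVP in the gas phase lies 7.9 kcal/mol above the minimum at the reactant end of the path; H8-O2 measures 2.04 Å (bond order 0.04), H8-C8 measures 1.10 Å (0.90), C3-S9 measures 2.07 Å (0.73).

Where along this stretch does the transition state lie? The transition state is reached at 57% of the stretch of the path in which the bonds change. How high does it stand? The climb there comes out as a barrier of 25.8 kcal/mol at B3LYP-D3(BJ)/def2-SVP in the gas phase, in electronic energy, above the minimum at the reactant end of the path. Beside it we place a barrier of 37.9 kcal/mol at ωB97M-V/def2-TZVP//B3LYP-D3(BJ)/def2-SVP in the gas phase, in electronic energy, above the minimum at the reactant end of the path.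

Now the two bonds at H8: do H8-C8 and H8-O2 move one after the other, or as a pair? Along the path H8-C8 and H8-O2 change together. At the transition state, does one of these two stand in front of the other? H8-C8 and H8-O2 are about equally far along at the transition state. And how far have the three drawn bonds come on average at that point? At the transition state the three forming and breaking bonds stand, on average, at 53% of their change in bond order; under 40% counts as early and over 60% as late, so it is central; the per cent of the stretch measures something else, the place on the way.

We go on along the path and look again at the bonds at H8 and at C3-S9. 75% of the way along the stretch of the path in which the bonds change, the electronic energy at B3LYP-D3(BJ)/def2-SVP in the gas phase lies 18.2 kcal/mol above the minimum at the reactant end of the path; H8-O2 measures 1.01 Å (bond order 0.73), H8-C8 measures 1.71 Å (0.13), C3-S9 measures 2.63 Å (0.14). The point at 75% of that stretch is not the path's end: its energy stands 11.2 kcal/mol above the minimum at the product end of the path. The step as a whole carries a reaction energy of 7.0 kcal/mol at B3LYP-D3(BJ)/def2-SVP in the gas phase, in electronic energy, between the minima at the two ends of the path. Oxidised sulfur needs a larger basis than def2-SVP. With the geometries unchanged, a better level, ωB97M-V/def2-TZVP, gives this step a reaction energy of +15.8 kcal/mol.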